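The bonds to make and break can be read from this drawing: `C[BH-:9](C)[N+:5](c1ccc(F)cc1)=[CH2:8]>>C[B:9](C)[N:5](c1ccc(F)cc1)[CH3:8]`. H9-C8 forms and B9-H9 breaks. H9 is bonded to B9, which also carries two methyl groups and a formal minus charge. N5 carries the fluorophenyl ring and a formal plus charge, and it is joined to the methylene carbon C8 by a double bond. On the right both formal charges are gone, C8 has become a methyl group on N5, and C8-N5 drops to a single bond. The step drawn here, read from left to right, is a hydride shift from boron to carbon in the Lewis adduct of a borane and an imine. The step starts from the Lewis adduct of the borane and the imine, and the B-N bond stays; the saddle point and the path are computed here for that adduct alone, in the gas phase.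

A chemist reading this wants three things. How high is the barrier to moving H9 across to C8? How much energy does the step release? And how far does each number differ from one level of theory to another?

The saddle point and the minima on both sides were optimised at B3LYP-D3(BJ)/def2-SVP, and every other level in this text is a single point on those geometries. The level is B3LYP-D3(BJ)/def2-SVP in the gas phase, the energies are given in electronic energy and a barrier is counted from the reactant at its lowest located minimum, unless something else is named. On these structures the hydride shift has to pass a barrier that comes to 25.2 kcal/mol above the reactant at its lowest located minimum, in electronic energy at B3LYP-D3(BJ)/def2-SVP in the gas phase. Between the two ends of the step the calculation finds a -37.4 kcal/mol reaction energy between the reactant and the product, each at its lowest located minimum, in electronic energy at B3LYP-D3(BJ)/def2-SVP in the gas phase.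

What happens when just the basis set is changed? The saddle point then stands at a barrier that comes to 25.5 kcal/mol above the reactant at its lowest located minimum, in electronic energy at B3LYP-D3(BJ)/6-31G(d)//B3LYP-D3(BJ)/def2-SVP in the gas phase. The two ends of the step are separated by a -36.5 kcal/mol reaction energy between the reactant and the product, each at its lowest located minimum, in electronic energy at B3LYP-D3(BJ)/6-31G(d)//B3LYP-D3(BJ)/def2-SVP in the gas phase. Going from B3LYP-D3(BJ)/def2-SVP to B3LYP-D3(BJ)/6-31G(d)//B3LYP-D3(BJ)/def2-SVP, in electronic energy in the gas phase, moves the barrier, counted from the reactant at its lowest located minimum, by 0.3 kcal/mol: the two values count as about the same.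

Next comes a different functional on the original basis set. Moving H9 now costs a barrier that comes to 24.0 kcal/mol above the reactant at its lowest located minimum, in electronic energy at PBE0-D3(BJ)/def2-SVP//B3LYP-D3(BJ)/def2-SVP in the gas phase. For the whole step this level has a -39.1 kcal/mol reaction energy between the reactant and the product, each at its lowest located minimum, in electronic energy at PBE0-D3(BJ)/def2-SVP//B3LYP-D3(BJ)/def2-SVP in the gas phase. Going from B3LYP-D3(BJ)/def2-SVP to PBE0-D3(BJ)/def2-SVP//B3LYP-D3(BJ)/def2-SVP, in electronic energy in the gas phase, lowers the barrier, counted from the reactant at its lowest located minimum, by 1.2 kcal/mol.

A third functional, again on the original basis set, is the next to try. Its single point places the saddle point at a barrier that comes to 25.5 kcal/mol above the reactant at its lowest located minimum, in electronic energy at ωB97X-D/def2-SVP//B3LYP-D3(BJ)/def2-SVP in the gas phase. The same single points yield a -40.8 kcal/mol reaction energy between the reactant and the product, each at its lowest located minimum, in electronic energy at ωB97X-D/def2-SVP//B3LYP-D3(BJ)/def2-SVP in the gas phase. Going from B3LYP-D3(BJ)/def2-SVP to ωB97X-D/def2-SVP//B3LYP-D3(BJ)/def2-SVP, in electronic energy in the gas phase, moves the barrier, counted from the reactant at its lowest located minimum, by 0.3 kcal/mol: the two values count as about the same.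

The remaining level changes both the functional and the basis set. Here the hydride shift meets a barrier that comes to 25.7 kcal/mol above the reactant at its lowest located minimum, in electronic energy at M06-2X/6-311+G(d,p)//B3LYP-D3(BJ)/def2-SVP in the gas phase. From end to end the step comes out with a -38.7 kcal/mol reaction energy between the reactant and the product, each at its lowest located minimum, in electronic energy at M06-2X/6-311+G(d,p)//B3LYP-D3(BJ)/def2-SVP in the gas phase. Going from B3LYP-D3(BJ)/def2-SVP to M06-2X/6-311+G(d,p)//B3LYP-D3(BJ)/def2-SVP, in electronic energy in the gas phase, moves the barrier, counted from the reactant at its lowest located minimum, by 0.5 kcal/mol: the two values count as about the same.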